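`Br/[CH:1]=[CH:3]/[CH:9]=[CH2:6].FC(F)[CH:4]=[O:7]`

What does replacing the difluoromethyl group on C4 of the aldehyde by an acetoxymethyl group do to the ring-forming reaction of that aldehyde with a bromodiene?

Both reactions start from the same diene, `C=C/C=C/Br`, and both follow the same drawn bond changes. With labels on the reacting atoms, the difluoromethyl member runs `Br/[CH:1]=[CH:3]/[CH:9]=[CH2:6].FC(F)[CH:4]=[O:7]>>FC(F)[C@H:4]1[C@H:1](Br)[CH:3]=[CH:9][CH2:6][O:7]1`; the acetoxymethyl member takes `CC(=O)OC[CH:4]=[O:7]` as its aldehyde. In each, C1-C4 and C6-O7 form, and a six-membered ring closes that holds O7 and carries the bromine on C1. C4-O7 drops to a single bond, C3-C9 rises to a double bond, and C1-C3 and C9-C6 drop to single bonds. The varied group stands directly on C4, an atom that gains a bond.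

Three questions are open. How high is each barrier? What do the two new bonds look like at each transition state? Where does each step end?

For the energies, the level is ωB97M-V/def2-TZVP//B3LYP-D3(BJ)/def2-SVP in the gas phase, the energies are given in electronic energy and a barrier is counted from the separated molecules, unless something else is named. The members are compared by their exo transition states, and the endo ones are left out. From the difluoromethyl member to the acetoxymethyl member the barrier in electronic energy above the separated molecules at ωB97M-V/def2-TZVP//B3LYP-D3(BJ)/def2-SVP in the gas phase goes up by 2.9 kcal/mol, from 22.8 kcal/mol to 25.7 kcal/mol.

For the bonds, bond orders are Wiberg bond orders in the IAO basis, at B3LYP-D3(BJ)/def2-SVP. The bond to look at next is C1-C4, which ends on the carbon that bears the varied group. The difluoromethyl member has lengths of 2.13 Å for C1-C4 and 2.02 Å for C6-O7 at the transition state of the difluoromethyl member, and the acetoxymethyl member has lengths of 2.15 Å for C1-C4 and 1.98 Å for C6-O7 at the transition state of the acetoxymethyl member. Set side by side, the two members are about the same in the C1-C4 distance, the share of its change in bond order that C1-C4 has made and the share of its change in bond order that C6-O7 has made, all at the transition state.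

The other new bond, C6-O7, ends on the oxygen next to C4. Its distance at the saddle point gives the contrast between the members: C6-O7 at the transition state of the acetoxymethyl member, 1.98 Å, is shorter than that bond at the transition state of the difluoromethyl member, 2.02 Å. How do the two new bonds stand against each other in the acetoxymethyl member? At the transition state of the acetoxymethyl member, C1-C4 and C6-O7 are about equally far along.

Now the end of each step, the six-membered ring. The reaction energy in electronic energy between the separate, relaxed molecules of the two sides at ωB97M-V/def2-TZVP//B3LYP-D3(BJ)/def2-SVP in the gas phase for the difluoromethyl member, -32.2 kcal/mol, is lower than that for the acetoxymethyl member, -29.2 kcal/mol.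

For the barriers once more, the barrier in electronic energy above the separated molecules at B3LYP-D3(BJ)/def2-SVP in the gas phase for the acetoxymethyl member, 19.0 kcal/mol, is higher than that for the difluoromethyl member, 15.3 kcal/mol.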